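Two bonds have to be made in `C/[CH:5]=[CH:8]/[CH:6]=[CH:7]/C#N.FC(F)(F)[CH:4]=[O:9]>>C[C@H:5]1[CH:8]=[CH:6][C@@H:7](C#N)[O:9][C@@H:4]1C(F)(F)F`, C5-C4 and C7-O9, and what has to be broken is the double-bond character of three others. The step drawn here, read from left to right, is a hetero-Diels-Alder reaction of a diene with a heterodienophile. The diene is `C/[CH:5]=[CH:8]/[CH:6]=[CH:7]/C#N`, whose four diene carbons run C5, C8, C6, C7 in that order, with double bonds at C5-C8 and C6-C7, both drawn trans, joined by the single bond C8-C6. One end of this chain, C5, carries a methyl group and one hydrogen; the other end, C7, carries a cyano group and one hydrogen; the inner carbons C8 and C6 each carry one hydrogen. The heterodienophile is `[O:9]=[CH:4]C(F)(F)F`, an aldehyde whose carbonyl carbon C4 bears a trifluoromethyl group and one hydrogen, and whose oxygen O9 bears nothing further. The methyl-bearing end of the diene is joined to the carbonyl carbon: C5-C4 forms. The cyano-bearing end is joined to the carbonyl oxygen: C7-O9 forms. In the same step C5-C8 drops to a single bond, C6-C7 drops to a single bond, C4-O9 drops to a single bond, and C8-C6 rises to a double bond. At the saddle point the reacting atoms form a ring of six atoms, and the transition state is exo. New in the product, `C[C@H:5]1[CH:8]=[CH:6][C@@H:7](C#N)[O:9][C@@H:4]1C(F)(F)F`, is a ring of six atoms with O9 as its one oxygen and C8-C6 as its one double bond; C5, C7 and C4 are now stereocentres, bearing the methyl, cyano and trifluoromethyl groups respectively. Electronic energies in the gas phase, barriers from the separated molecules; both levels on geometries from B3LYP-D3(BJ)/def2-SVP. 17.9 kcal/mol at B3LYP-D3(BJ)/def2-SVP, 23.5 kcal/mol at B3LYP-D3(BJ)/def2-TZVP: this step's barrier moves by +5.6 kcal/mol between the two. The 638 steps of its class computed alike show +3.9 kcal/mol in the median for that change, eight of ten between +3.0 kcal/mol and +4.9 kcal/mol: this step lies over the upper end of that span. A next step of this class computed alike: its barrier at B3LYP-D3(BJ)/def2-SVP plus the class's median, give or take 1.0 kcal/mol, is what to expect at B3LYP-D3(BJ)/def2-TZVP: it held in eight of ten or more of these steps. For this step the sum is 21.8 kcal/mol and the barrier at B3LYP-D3(BJ)/def2-TZVP 23.5 kcal/mol: 1.7 kcal/mol apart, outside the allowance.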